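The thiourea link, the chlorinated benzene ring and the fused five-membered ring with its sulfonyl and carbonyl groups stay the same on both sides of the step: `[Pd:2]([Br:5])([CH2:3][CH2:1]c1cc(c(cc1)NC(Nc1ccc2c(c1)S(NC2=O)(=O)=O)=S)Cl)<-[C:4]1N(C=CN1c1c(C(C)C)cccc1C(C)C)c1c(C(C)C)cccc1C(C)C>>[PdH:2]<-1([Br:5])(<-[C:4]2N(C=CN2c2c(cccc2C(C)C)C(C)C)c2c(cccc2C(C)C)C(C)C)<-[CH:1](c2ccc(NC(=S)Nc3cc4c(cc3)C(NS4(=O)=O)=O)c(Cl)c2)=[CH2:3]1`. In kind, the step is a beta-hydride elimination at palladium. An arrow shows a ligand atom that lends electrons to the metal, and neighbouring carbons with arrows are held side-on as one unit. OrbMol v2 (a neural network potential) provided both geometries and energies. The ligands on Pd2 at the start include a bis(diisopropylphenyl) imidazolylidene carbene and bromide. An alkyl chain completes the set: it runs from Pd2 through C3 to C1, and C1 carries the chlorinated ring, which the thiourea bridge links to the fused bicycle. As drawn, Pd2-H1 forms, and C1-H1 breaks; C1 joins Pd2 as part of the bound alkene. The drawing leaves it out, but at the start H1 and C1 are already held by Pd2, an agostic contact. The drawing leaves the arrangement around the metal and the course of the hydrogen open. Which group lies opposite which on Pd2, and does anything rearrange along the way? On Pd2, C3 lies opposite C4 at the start and the former H1 opposite Br5 at the end; forms with the ligands rearranged were not computed. How far has H1 travelled at the top? At the outset C1-H1 is 1.19 Å, at the top 1.62 Å. Pd2-H1 passes from 1.56 Å at the top to 1.52 Å at the finish. Does the metal keep its hold on C1 as the hydrogen leaves? Pd2-C1 moves from 2.32 Å at the outset to 2.24 Å at the top. What becomes of the link to C3, and of the chain as it turns into an alkene? Pd2-C3 moves from 2.01 Å at the outset to 2.11 Å at the top and to 2.31 Å at the finish. C3-C1 reads 1.41 Å at the top, against 1.49 Å at the outset and 1.36 Å at the finish. How do the two ligands that stay on the metal respond? At the top Pd2-Br5 measures 2.50 Å; it is 2.44 Å at the outset and 2.55 Å at the finish. At the outset Pd2-C4 is 2.13 Å, at the top 2.09 Å, at the finish 2.03 Å. The energies complete the picture. OrbMol v2 approximates ωB97M-V/def2-TZVPD, and a small network trained at this level on similar steps corrected its electronic energies. The electronic energies contain no zero-point energy, while a hydrogen moves in this step. Numbers mean gas-phase electronic energy, counted from the starting minimum, unless noted. This step carries a 2.2 kcal/mol barrier in electronic energy. One initial conformer stands behind the barrier. The second minimum sits 2.6 kcal/mol below the first in electronic energy. The correction enters the electronic energy only, and the thermal terms are the potential's own. On that footing the step requires a free energy barrier of 1.8 kcal/mol at 298 K and one atmosphere (Grimme's treatment of low modes). In free energy at 298 K the end lies at -2.7 kcal/mol against the start. In one direction, forward or back, the barrier is near the error of the method.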